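Bonds to make and break come off this drawing: `C[S@:5](=[O:8])[C@@:9](C)(c1ccc(F)cc1)[CH3:3]>>C[S:5][OH:8].C[C:9](c1ccc(F)cc1)=[CH2:3]`. The step drawn here, read from left to right, is a sulfoxide syn elimination.

H3-O8 is the bond to make, and H3-C3 and C9-S5 are the bonds to break. The left side is one molecule, a sulfoxide, `C[S@](=O)C(C)(C)c1ccc(F)cc1`. Its sulfur, S5, carries a methyl group, the oxygen O8 and the tertiary carbon C9, and it is drawn with a defined configuration. C9 carries a para-fluorophenyl ring and two methyl groups. C3 is the carbon of one of these methyl groups, and H3 is one of its three hydrogens. Counted along the bonds, O8 and H3 are the two ends of one chain: O8, S5, C9, C3, H3. The right side has two molecules. One is methanesulfenic acid, `C[S:5][OH:8]`, in which O8 carries the former H3 as a hydroxyl group; the sulfur-oxygen bond, drawn double in the sulfoxide, is drawn single here. The other is the alkene `[CH2:3]=[C:9](C)c1ccc(F)cc1`, para-fluoro-alpha-methylstyrene. In it C3-C9 rises to a double bond, and C3 is a terminal methylene carbon. C9 has lost its sulfur and holds the aryl ring on the alkene.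

Each reaction energy is the difference between the separate, relaxed molecules of the two sides: what the product side has, less what the reactant side has; everything here is at B3LYP-D3(BJ)/def2-SVP in the gas phase, the geometries and harmonic frequencies too; the class is one in which one molecule becomes two. For this step the calculation gives a reaction energy of 12.7 kcal/mol in electronic energy and of 10.4 kcal/mol with zero-point energy: its correction is -2.3 kcal/mol. Zero-point energy is what vibrations hold even at absolute zero; two molecules made from one have fewer vibrations together than the one had. Taking every class together, over 8,144 computed steps in which one molecule becomes two, none larger than 24 non-hydrogen atoms, the median correction is -3.8 kcal/mol, four in five from -5.0 kcal/mol to -2.4 kcal/mol; without a class to go by, the estimate is the electronic reaction energy less 3.8 kcal/mol, give or take 1.4 kcal/mol. For the 93 steps counted in this class alone the correction has a median of -2.9 kcal/mol and spans -3.2 kcal/mol to -2.5 kcal/mol in four cases of five; this step's own correction lies over that range. The finer rule puts the reaction energy with zero-point energy of a further step of the class at its electronic reaction energy less 2.9 kcal/mol, margin 0.4 kcal/mol, that range's farthest reach from its median; such a margin covers the correction alone and says nothing of how accurate either reaction energy is. Here the rule by the count of molecules yields 8.9 kcal/mol and the calculation 10.4 kcal/mol: a gap of 1.5 kcal/mol, outside that rule's margin of 1.4 kcal/mol. The class's rule, worked likewise: 12.7 kcal/mol less 2.9 kcal/mol gives 9.8 kcal/mol, 0.6 kcal/mol from the computed 10.4 kcal/mol, outside the class's margin of 0.4 kcal/mol; of the two the class's rule lands nearer.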